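What happens to the atoms in `Fc1cccc(C[CH:5]=[O+:8][BH3-:4])c1>>Fc1cccc(C[CH2:5][O:8][BH2:4])c1`, and how high is the barrier of this step?

The bonds to make and break are these: H4-C5 forms, and B4-H4 breaks. The step drawn here, read from left to right, is a hydride shift from boron to carbon in the Lewis adduct of a borane and a carbonyl compound. Look at the left-hand structure. It is one molecule, with the boron and the aldehyde already joined through O8. B4 carries three hydrogens, and H4 is one of them; its fourth bond goes to O8. B4 bears a formal negative charge and O8 a formal positive charge. O8 is joined to C5 by a double bond. C5 is the aldehyde carbon: it carries one hydrogen of its own and a methylene group. That methylene group links C5 to a benzene ring, a six-membered ring of carbon atoms. The ring also carries a fluorine atom, and one ring carbon stands between the carbon with the fluorine and the carbon with the methylene group, a meta arrangement. None of the bonds of the ring, the fluorine or the methylene group changes in the drawing. Read along the chain, the atoms run H4, B4, O8, C5, so H4 leaves one end of the chain for the atom at the other end.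

In the product the former H4 stands on C5, which now bears two hydrogens, the methylene group and O8. C5-O8 drops to a single bond. B4 now bears two hydrogens and O8, and both formal charges are gone. B4-O8 is drawn as a single line on both sides of the arrow.

Electronic energies in the gas phase, barriers from the reactant at its lowest located minimum; both levels on geometries from B3LYP-D3(BJ)/def2-SVP. This step's barrier is 15.5 kcal/mol at B3LYP-D3(BJ)/def2-SVP and 13.6 kcal/mol at ωB97M-V/def2-TZVP: it moves by -1.9 kcal/mol. The class's own record, 120 steps computed alike: a median move of -1.8 kcal/mol, eight of ten from -2.6 kcal/mol to -0.8 kcal/mol: this step lies inside that span. A next step of this class computed alike: its barrier at B3LYP-D3(BJ)/def2-SVP plus the class's median, give or take 1.0 kcal/mol, is what to expect at ωB97M-V/def2-TZVP: it held in eight of ten or more of these steps. For this step the sum is 13.7 kcal/mol and the barrier at ωB97M-V/def2-TZVP 13.6 kcal/mol: 0.1 kcal/mol apart, within the allowance; with nothing added the two barriers lie 1.9 kcal/mol apart; this step is one of the 120 steps counted.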